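`CC(C)O[C:9](=[O:5])[CH:3]=[C:4]=[O:2].CC[CH:7]=[O:6]>>CC[C@@H:7]1[O:5][C:9](OC(C)C)=[CH:3][C:4](=[O:2])[O:6]1`

`Cl[C:9]([CH:3]=[C:4]=[O:2])=[O:5].CC[CH:7]=[O:6]>>CC[C@H:7]1[O:5][C:9](Cl)=[CH:3][C:4](=[O:2])[O:6]1`

One class holds both reactions shown: taken from left to right as drawn, either one is a [4+2] cycloaddition of an alpha-oxoketene with a carbonyl compound to a 1,3-dioxin-4-one.

Same frame in both. Left-hand side: propanal, with C7 doubly bonded to O6 and carrying the ethyl group, plus an alpha-oxoketene, where C9 is doubly bonded to O5 and singly to C3, and C3 is doubly bonded to the ketene carbon C4, which carries O2. Right-hand side: one molecule, a six-membered ring running C7, O5, C9, C3, C4, O6, with the ethyl group on C7 and O2 as the carbonyl oxygen on C4.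

Two bonds form, O5-C7 and C4-O6, and they close the ring. No link between two atoms is lost outright; three double bonds are gone instead. O5-C9, C3-C4 and C7-O6 each drops to a single bond, and C9-C3 rises to a double bond.

The changed group is on C9. In the isopropoxy member C9 carries an isopropoxy group, bonded through its oxygen; in the chloro member C9 carries a chlorine atom. On the left-hand side the group sits on the acyl carbon, on the right-hand side on the ring carbon between O5 and C3: each time directly on an atom whose bonds change.

Reaction energies are ranked with their signs, the more negative being the lower, and not ranked at 1.0 kcal/mol or less apart; neither the kind of energy nor the medium changes: each number is an electronic reaction energy in the gas phase; for both members the reaction energy is taken between the separate, relaxed molecules of the two sides, right-hand side less left-hand side; the four numbers rest on the structures optimised at B3LYP-D3(BJ)/def2-SVP.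

The isopropoxy member has a reaction energy of -21.9 kcal/mol at M06-2X/def2-TZVP, the chloro member one of -25.1 kcal/mol: a difference of 3.2 kcal/mol, and the chloro member lies lower.

The isopropoxy member's reaction energy at ωB97M-V/def2-TZVP amounts to -20.1 kcal/mol, the chloro member's to -22.9 kcal/mol; the difference comes to 2.8 kcal/mol, and the lower value belongs to the chloro member.

Run the chloro member's reaction forwards and the isopropoxy member's backwards, on paper: the energy of that exchange is the chloro member's reaction energy less the isopropoxy member's.

Putting ωB97M-V/def2-TZVP in place of M06-2X/def2-TZVP shifts the isopropoxy member's reaction energy by +1.8 kcal/mol and the chloro member's by +2.2 kcal/mol: the difference goes from -3.2 kcal/mol to -2.8 kcal/mol, a change of 0.4 kcal/mol.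

Within the class (824 counted pairs from 468 reactions), 0.3 kcal/mol is the median size of a difference's change, 1.9 kcal/mol that of a reaction energy's shift; in eight pairs out of ten the change is 0.5 kcal/mol or less; ranking is possible at M06-2X/def2-TZVP for 567 pairs: at ωB97M-V/def2-TZVP the ranking comes out the same in 527, opposite in none, too close to call in 40; this pair was itself counted.

Given a further pair from this class, no correction is applied: the difference at M06-2X/def2-TZVP is taken over at ωB97M-V/def2-TZVP, and eight times out of ten that misses by 0.5 kcal/mol or less; the ranking is kept in 527 of 567 ranked pairs; one reaction energy alone shifts by 1.9 kcal/mol in the median, at least double the 0.3 kcal/mol of a difference; the 0.5 kcal/mol reflects how the differences scatter, not how accurate either level is.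

This pair's own difference changes by 0.4 kcal/mol between the two settings, within the rule's 0.5 kcal/mol; and the chloro member keeps the lower reaction energy from M06-2X/def2-TZVP to ωB97M-V/def2-TZVP.

How often such an estimate holds was counted on some computed cases of the class; for further cases it may hold less often.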